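The reactant `N[c:2]1[cH:3]o[c:9](N)[c:1]1O` is a five-membered ring of four carbons and one oxygen. The ring oxygen is bonded to C9 and to C3. C9 bears an amino group, C3 only a hydrogen. Of the remaining ring carbons, C1 sits next to C9 and bears the hydroxyl group, and C2 sits next to C3 and bears the second amino group. In the product `N[C:2]1=[C:1](O)[C:9]2(N)O[CH:3]12` the two carbons on the oxygen are joined to each other. The new bond C9-C3 forms across the ring, and no bond of the drawn reactant breaks. The product as drawn is therefore a bicycle in which a three-membered ring made of C9, C3 and the oxygen shares the C9-C3 edge with a four-membered carbon ring, and that four-membered ring holds a double bond between C1 and C2. The labelled reaction is `N[c:9]1o[cH:3][c:2](N)[c:1]1O>>N[C:9]12O[CH:3]1[C:2](N)=[C:1]2O`.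

From the structures alone, a forecaster expected a costly step. The forecaster reasoned that the cyclic conjugation of the five-membered ring would be given up entirely and that two small fused rings would have to be built in its place. It thought the ring closure would have no easy electronic channel and would pass through a strongly distorted crossing. The forecaster argued that the amino and hydroxyl groups could stabilise some charge separation there, but it thought the amino group on C9 would make that carbon reluctant to leave conjugation. The forecaster judged the product to be very unfavourable in energy, and it inferred that the transition state should therefore lie toward the product side. The forecaster concluded that a step forming one bond with no intermediate should rise in one continuous stage to one saddle point.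

Two conventions apply to the computed path. On energies, what follows is electronic energy at B3LYP-D3(BJ)/def2-SVP in the gas phase wherever nothing else is named, with each barrier counted from the minimum at the reactant end of the path. On bonding, charges are IAO charges and bond orders are Wiberg bond orders in the IAO basis.

The quantity to watch along the path is the separation of C9 and C3 across the ring. Close to the top of the profile, 51% into the stretch of the path in which the bonds change, the electronic energy at B3LYP-D3(BJ)/def2-SVP in the gas phase stands at 75.3 kcal/mol above the minimum at the reactant end of the path; C9-C3 is 1.79 Å long (bond order 0.55). The saddle point itself can be located on the same scale: the transition state comes at 43% of the stretch of the path in which the bonds change. Regarding its position, the blind forecast that the transition state would be late does not hold: judged by how far the bond changes have come, the transition state is central.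

What remains is the state of the new bond at the product end of this stretch. There, 99% into the stretch of the path in which the bonds change, the electronic energy at B3LYP-D3(BJ)/def2-SVP in the gas phase stands at 62.4 kcal/mol above the minimum at the reactant end of the path; C9-C3 is 1.51 Å long (bond order 0.87). The blind forecast that the path would run in one stage holds: the path has a single stage.

The height of the climb is the last question. The optimised path yields a barrier in electronic energy above the minimum at the reactant end of the path at B3LYP-D3(BJ)/def2-SVP in the gas phase that comes to 75.6 kcal/mol. A single-point evaluation on the same geometries returns a barrier in electronic energy above the minimum at the reactant end of the path at ωB97M-V/def2-TZVP//B3LYP-D3(BJ)/def2-SVP in the gas phase that comes to 73.9 kcal/mol. For the height, the blind forecast of 65.0 kcal/mol for the barrier in electronic energy above the minimum at the reactant end of the path at B3LYP-D3(BJ)/def2-SVP in the gas phase came out 10.6 kcal/mol too low.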